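What stands on the atoms that react in `C[C:5](F)=[C:3]=O.C[C:8]1=[CH:2]C1>>C[C@:5]1(F)[C:3](=O)[C@H:2]2C[C@@:8]12C`? In the ketene `C[C:5](F)=[C:3]=O`, C5 carries a methyl group and a fluorine atom, and its neighbour C3 carries the oxygen atom. In the alkene `C[C:8]1=[CH:2]C1`, C8 carries a methyl group and C2 a hydrogen atom, and one methylene group is bonded to both of these carbons.

As drawn, from left to right, this step is a [2+2] cycloaddition of a ketene with an alkene to a cyclobutanone.

Which atoms of the two molecules are joined? The labels pair C5 with C8 and C3 with C2. C5-C8 forms as a new bond from the fluorine-bearing carbon of the ketene to the methyl-bearing carbon of the alkene. C3-C2 forms as a new bond from the carbonyl carbon to the carbon that carries the hydrogen atom. Two bonds form in this step.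

What becomes of the two double bonds at the reacting atoms? C5-C3 drops to a single bond. C2-C8 drops to a single bond. The carbon-oxygen double bond on C3 stands as drawn on both sides of the arrow, and so do the bonds to the methylene group.

What is new in the product `C[C@:5]1(F)[C:3](=O)[C@H:2]2C[C@:8]21C`? It holds a new four-membered carbon ring, fused to the three-membered ring of the alkene. The two rings share C2-C8. C5 now bears its methyl group and fluorine atom beside two ring bonds, C3 is the ring ketone carbon, C2 keeps its hydrogen atom, and C8 keeps its methyl group.

Geometries from B3LYP-D3(BJ)/def2-SVP; on them electronic energies in the gas phase, barriers from the separated molecules. This step's barrier reads 4.7 kcal/mol at B3LYP-D3(BJ)/def2-SVP and 8.2 kcal/mol at B3LYP-D3(BJ)/def2-TZVP, a move by +3.5 kcal/mol. Eight of ten of the 86 steps of its class computed alike show a move between +2.0 kcal/mol and +4.0 kcal/mol, with a median of +2.9 kcal/mol: this step lies inside that span. The barrier at B3LYP-D3(BJ)/def2-SVP with the class's median added came within 1.1 kcal/mol of the barrier at B3LYP-D3(BJ)/def2-TZVP in eight of ten or more of these steps: allow for as much on a next step of the class. Held against this step: the sum, 7.6 kcal/mol, lies 0.6 kcal/mol from the barrier at B3LYP-D3(BJ)/def2-TZVP, 8.2 kcal/mol: inside the allowance.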